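In `CC(C)(C)[C:5]1=[C:3](Cl)[CH2:8][N:4]=[N:6][CH2:7]1>>CC(C)(C)[C:5]([C:3](Cl)=[CH2:8])=[CH2:7].[N:4]#[N:6]` the bonds to be broken are C8-N4 and C7-N6, and the other changes are changes of order between atoms already joined. The step drawn here, read from left to right, is a retro-Diels-Alder loss of dinitrogen from a 3,6-dihydropyridazine to a diene.

Start with the reactant, `CC(C)(C)[C:5]1=[C:3](Cl)[CH2:8][N:4]=[N:6][CH2:7]1`. It is a ring of six atoms, and going round it one meets C5, C3, C8, N4, N6 and C7, with C7 joined back to C5. The ring holds two double bonds, one between the carbons C5 and C3 and one between the nitrogens N4 and N6. C8 and C7 are methylene carbons. C8 stands between C3 and N4, and C7 stands between C5 and N6, so each methylene links one ring nitrogen to one carbon of the carbon-carbon double bond. The nitrogens N4 and N6 carry no substituents.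

The substituents sit on the carbon side of the ring. C3 carries a chlorine atom and C5 carries a tert-butyl group. Neither group stands directly on an atom of a breaking bond, but each stands next to one: the chlorine-bearing C3 is the neighbour of C8, and the tert-butyl-bearing C5 is the neighbour of C7. The two breaking bonds are therefore different as drawn, even though each joins a methylene carbon to a nitrogen.

Now go through the bonds. C8-N4 breaks and C7-N6 breaks, which opens the ring and lets go of the two nitrogens as one molecule, dinitrogen, `[N:4]#[N:6]`. N6-N4 rises to a triple bond. On the carbon side, C8-C3 rises to a double bond and C5-C7 rises to a double bond, while C3-C5 drops to a single bond. What remains is the open chain C8, C3, C5, C7, the diene `[CH2:8]=[C:3](Cl)[C:5](=[CH2:7])C(C)(C)C`, with a methylene end at each terminus. The chlorine atom is still on C3 and the tert-butyl group is still on C5. One molecule goes in and two come out; two bonds break and four change their order.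

At B3LYP-D3(BJ)/def2-SVP in the gas phase: electronic energies, counted from the minimum at the reactant end of the path; a bond's progress is the share made of its change in Wiberg bond order between the path's two ends. 11.5 kcal/mol up to the saddle point, -32.5 kcal/mol from end to end of the path. The saddle point has C8-N4 at 1.84 Å (bond order 0.57) and C7-N6 at 1.85 Å (bond order 0.57). At the saddle point the two breaking bonds have come 40% of their way on the mean; its class, 274 steps computed alike, has a median of 38%, with eight of ten from 35% to 41%: this step lies at the upper edge of that span, within a point of its end. Halved at the median of their reaction energies, -31.5 kcal/mol, these steps show a median of 38% at the saddle points of the more downhill half and of 39% in the other half: within a point of each other: in this class the two halves do not part; this step is of the more downhill half. The 87 classes computed alike, cut in three by their median reaction energies: in the most downhill third (-107.9 kcal/mol to -31.5 kcal/mol) the classes' saddle points lie at a median of 27%, in the middle third at 39%, in the third at the uphill end (-9.5 kcal/mol to +39.7 kcal/mol) at 51%; this step's class, at -31.5 kcal/mol, is of the first third; for related steps textbooks know this direction, the more downhill the earlier the saddle point, as the Hammond postulate. Eight of ten or more of the steps of this step's class keep within 3 points of its median; allow for as much on a next step of the class.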